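The reacting atoms of `c1coc([C@@H:6]2[CH:3]=[CH:5][O:9]2)n1>>c1coc(/[CH:6]=[CH:3]/[CH:5]=[O:9])n1` carry one substituent between them: an oxazole ring, attached to C6 through the carbon that stands between its ring oxygen and its ring nitrogen. C6 also bears one hydrogen; it is the one saturated carbon of the ring that reacts, and it is a stereocentre as drawn. C3 and C5 each carry one hydrogen and share the double bond of that ring. O9 links C5 to C6 and carries nothing else, so the reactant is a four-membered ring of three carbons and one oxygen, an oxete. The oxazole ring bears no labels, and its bonds stand the same on both sides of the arrow.

Reading across to the product, the four-membered ring is gone. An open chain runs from the oxazole ring through C6, C3 and C5 to O9, and the chain ends in an aldehyde group. O9-C6 breaks, and it is the one bond that the drawn change removes; no bond forms between atoms that were apart. O9-C5 rises to a double bond. C5-C3 drops to a single bond. C3-C6 rises to a double bond, and the drawn product has the oxazole ring and the aldehyde carbon trans across it. C6 is no longer a stereocentre. O9 starts with two carbon neighbours and ends with one. No hydrogen moves: C6, C3 and C5 each hold their one hydrogen on both sides, and reactant and product are isomers. The oxazole ring, the new carbon-carbon double bond and the carbonyl group stand in one line of alternating double and single bonds in the product. How high, then, is the saddle point between these two structures?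

Energies are electronic, at B3LYP-D3(BJ)/def2-SVP; the barrier is counted from the minimum at the reactant end of the path; each number in a solvent rests on single points at the gas-phase geometries and is set against the gas phase; 0.5 kcal/mol or less counts as about the same. In the calculation, the opening of this ring has a barrier of 17.1 kcal/mol in the gas phase. Acetonitrile lowers the barrier by 1.2 kcal/mol in the conductor-like model and lowers it by 0.8 kcal/mol in SMD. Toluene lowers the barrier by 0.6 kcal/mol in the conductor-like model and lowers it by 0.4 kcal/mol in SMD: the second counts as about the same as in the gas phase. Acetonitrile leaves the barrier 0.6 kcal/mol below where toluene leaves it, both in the conductor-like model. By charge is meant the IAO charge. The labelled atoms are O9, C5, C3 and C6, as drawn the atoms of the oxete ring, and the bonds that change at them are O9-C6, O9-C5, C3-C6 and C5-C3. The labelled atoms bear 0.12 e more charge, whatever its sign, at the transition state than at the reactant end of the path. Take 100 steps computed alike whose labelled atoms bear over 0.10 e more charge, signs aside, at the transition state: acetonitrile in the conductor-like model lowers the barrier in 64 of them, leaves it about the same in 20 and raises it in 16; this step is among the 64 with the lower barrier; in SMD acetonitrile lowers this step's barrier.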